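`C[S:4][O:8][CH2:9][C:1]#[C:5]C1OCCO1`

A ring of five reacting atoms, S4, O8, C9, C1 and C5, stands at the saddle point of this step: `C[S:4][O:8][CH2:9][C:1]#[C:5]C1OCCO1>>C[S@:4](=[O:8])[C:5](C1OCCO1)=[C:1]=[CH2:9]`.

Which bonds change along that ring? On the left, S4 carries a methyl group and is bonded to O8, O8 to the methylene carbon C9, and C9 to C1, while C1 is joined to C5 by a triple bond. C5 also bears a ring carbon that sits between two oxygens. On the right, C5-S4 is a new bond and C9-O8 is lost. O8-S4 rises to a double bond and C1-C9 gains double-bond character. C5-C1, triple on the left, is drawn double on the right. The step drawn here, read from left to right, is a [2,3]-sigmatropic rearrangement of a propargylic sulfenate to an allenyl sulfoxide.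

Which structures carry the energies? The saddle point and the minima on both sides were optimised at B3LYP-D3(BJ)/def2-SVP, and every other level here is a single point on those geometries. The level is B3LYP-D3(BJ)/def2-SVP in the gas phase, the energies are given in electronic energy and a barrier is counted from the reactant at its lowest located minimum, unless something else is named.

How high is the barrier to this reorganisation of the ring? At the level of the geometries, the step has a barrier that comes to 19.2 kcal/mol in electronic energy above the reactant at its lowest located minimum at B3LYP-D3(BJ)/def2-SVP in the gas phase.

What do the two single points give for the same saddle point? They share one functional and differ in basis set. The first of them yields a barrier that comes to 23.7 kcal/mol in electronic energy above the reactant at its lowest located minimum at M06-2X/6-31G(d)//B3LYP-D3(BJ)/def2-SVP in the gas phase. The second yields a barrier that comes to 20.0 kcal/mol in electronic energy above the reactant at its lowest located minimum at M06-2X/def2-TZVP//B3LYP-D3(BJ)/def2-SVP in the gas phase.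

Where does the allenyl sulfoxide lie against the sulfenate? The level of the geometries gives a 3.2 kcal/mol reaction energy in electronic energy between the reactant and the product, each at its lowest located minimum at B3LYP-D3(BJ)/def2-SVP in the gas phase. The first single point gives a 6.5 kcal/mol reaction energy in electronic energy between the reactant and the product, each at its lowest located minimum at M06-2X/6-31G(d)//B3LYP-D3(BJ)/def2-SVP in the gas phase. The second gives a -2.4 kcal/mol reaction energy in electronic energy between the reactant and the product, each at its lowest located minimum at M06-2X/def2-TZVP//B3LYP-D3(BJ)/def2-SVP in the gas phase.

How far does each barrier stand from the one at the level of the geometries? Taking the single points in the same order, with B3LYP-D3(BJ)/def2-SVP as the reference, M06-2X/6-31G(d)//B3LYP-D3(BJ)/def2-SVP gives a barrier, counted from the reactant at its lowest located minimum, that is 4.5 kcal/mol higher, in electronic energy in the gas phase. For the second single point, with B3LYP-D3(BJ)/def2-SVP as the reference, M06-2X/def2-TZVP//B3LYP-D3(BJ)/def2-SVP moves the barrier, counted from the reactant at its lowest located minimum, by no more than 0.8 kcal/mol, in electronic energy in the gas phase: the two values count as about the same.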